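`C[C:3](=[O:6])[CH:2]=[C:8]=[O:5].C[C:7]#[CH:9]>>C[c:3]1[o:6][cH:9][c:7](C)[c:8](=[O:5])[cH:2]1`

`C[C:3](=[O:6])[CH:2]=[C:8]=[O:5].C[Si](C)(C)[C:7]#[CH:9]>>C[Si](C)(C)[c:7]1[c:8](=[O:5])[cH:2][c:3](C)[o:6][cH:9]1`

Taken from left to right as drawn, the one reaction is a [4+2] cycloaddition of an alpha-oxoketene with an alkyne to a 4H-pyran-4-one and so is the other.

Same in both: the left-hand side holds the alpha-oxoketene `C[C:3](=[O:6])[CH:2]=[C:8]=[O:5]`, where C3 carries the ketone oxygen O6, C2 links C3 to the ketene carbon C8, and C8 carries O5. Its partner is a terminal alkyne with the hydrogen on C9 and the varied group on C7: `C[C:7]#[CH:9]` in the methyl member, `C[Si](C)(C)[C:7]#[CH:9]` in the trimethylsilyl member. The right-hand side is one molecule each time, `C[c:3]1[o:6][cH:9][c:7](C)[c:8](=[O:5])[cH:2]1` for the methyl member and `C[Si](C)(C)[c:7]1[c:8](=[O:5])[cH:2][c:3](C)[o:6][cH:9]1` for the trimethylsilyl member. Each has a six-membered ring. Going round it: O6, C9, C7, C8, C2, C3. New on the right are two bonds, O6-C9 and C8-C7, and these join the two molecules. No pair of bonded atoms comes apart; what is gone is multiple bonding. O6-C3 drops to a single bond, and so does C2-C8. C9-C7 goes from triple to double, and C3-C2 rises to a double bond. The one changed group is methyl in the one member and trimethylsilyl in the other. On both sides it sits directly on C7, an atom whose bonds change: the inner alkyne carbon on the left, the ring carbon bonded to C8 and C9 on the right.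

Lower means more negative or less positive, and a lower member is named only where the two differ by more than 1.0 kcal/mol; reactants and products keep their gas-phase structures, and the solvent model is applied to these in a single-point calculation; neither the kind of energy nor the level changes: each number is an electronic reaction energy at B3LYP-D3(BJ)/def2-SVP; one definition serves both members: right-hand side less left-hand side, taken between the separate, relaxed molecules of the two sides.

The methyl member has a reaction energy of -63.1 kcal/mol in the gas phase, the trimethylsilyl member one of -60.9 kcal/mol; the methyl member's reaction energy is the lower of the two, by 2.2 kcal/mol.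

The methyl member's reaction energy in a conductor-like polarizable continuum model of toluene amounts to -62.2 kcal/mol, the trimethylsilyl member's to -59.7 kcal/mol: the methyl member is lower in reaction energy by 2.5 kcal/mol.

Subtracting the methyl member's reaction energy from the trimethylsilyl member's gives the energy of a formal exchange: the trimethylsilyl member's reaction forwards, the methyl member's backwards.

The shifts from the gas phase to the conductor-like model of toluene are +0.9 kcal/mol (the methyl member) and +1.2 kcal/mol (the trimethylsilyl member); with its sign, the difference is +2.2 kcal/mol before and +2.5 kcal/mol after the change, 0.3 kcal/mol apart.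

In this class, where 333 pairs of 229 reactions are counted, 0.2 kcal/mol is the median size of a difference's change, 0.6 kcal/mol that of a reaction energy's shift; in eight pairs out of ten the change is 0.5 kcal/mol or less; 217 pairs can be ranked in the gas phase, and in the conductor-like model of toluene the ranking is unchanged in 207, reversed in none and lost, as too close, in 10; this pair is part of that count.

On a further pair from this class, the difference in the gas phase is kept as the estimate in the conductor-like model of toluene, with 0.5 kcal/mol either way covering eight cases out of ten; in 207 of the 217 ranked pairs the lower member stays the same; single reaction energies are shifted at least twice as much, 0.6 kcal/mol against 0.2 kcal/mol in the median; the 0.5 kcal/mol reflects how the differences scatter, not how accurate the continuum model is.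

The rule, applied to this pair, misses by 0.3 kcal/mol, within the 0.5 kcal/mol allowed; the methyl member stays the lower member, in the gas phase and in the conductor-like model of toluene.

How often such an estimate holds was counted on some computed cases of the class; for further cases it may hold less often.

B3LYP-D3(BJ)/def2-SVP puts the gas-phase reaction energies too low: on the same geometries ωB97M-V/def2-TZVP gives -56.4 kcal/mol for the methyl member and -52.7 kcal/mol for the trimethylsilyl member.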